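`C[Si](C)(C)C[C@H:8]1[CH:7]=[N:2][CH2:3]1>>C[Si](C)(C)C/[CH:8]=[CH:7]/[N:2]=[CH2:3]`

`CC(C)[C@H:8]1[CH:7]=[N:2][CH2:3]1>>CC(C)/[CH:8]=[CH:7]/[N:2]=[CH2:3]`

The two reactions drawn here belong to one class: read from left to right, each is a four-electron ring opening of a 1-azetine.

The single change between the two structures is one group: a (trimethylsilyl)methyl group in the (trimethylsilyl)methyl member, an isopropyl group in the isopropyl member. Each reactant is a four-membered ring with one carbon-nitrogen double bond. The ring runs C8, C7, N2, C3, with the double bond between C7 and N2 and a methylene at C3. The changed group stands on C8, a ring carbon at one end of the bond that breaks. In both members, C8-C3 breaks and the ring opens; no bond forms. In the same step, C8-C7 rises to a double bond, N2-C3 rises to a double bond, and C7-N2 drops to a single bond. Each product is an open chain of C8, C7, N2 and C3 with two double bonds, C3 as a methylene end, and the changed group still on C8.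

Every barrier below is an electronic energy in the gas phase; which barrier is the lower is said only for gaps over 1.0 kcal/mol; no structure is optimised anew for either level: the geometries are those of B3LYP-D3(BJ)/def2-SVP; the two barriers have the same kind of zero: the reactant at its lowest located minimum. The barriers at B3LYP-D3(BJ)/def2-SVP are 30.1 kcal/mol for the (trimethylsilyl)methyl member and 33.2 kcal/mol for the isopropyl member: the two lie 3.1 kcal/mol apart, and the (trimethylsilyl)methyl member has the lower barrier. At B3LYP-D3(BJ)/def2-TZVP the barrier is 28.8 kcal/mol for the (trimethylsilyl)methyl member and 31.6 kcal/mol for the isopropyl member; the (trimethylsilyl)methyl member's is the lower by 2.8 kcal/mol. Going from B3LYP-D3(BJ)/def2-SVP to B3LYP-D3(BJ)/def2-TZVP, the barrier of the (trimethylsilyl)methyl member moves by -1.3 kcal/mol, that of the isopropyl member by -1.6 kcal/mol; the gap between the two, counted as the isopropyl member's barrier less the (trimethylsilyl)methyl member's, changes from +3.1 kcal/mol to +2.8 kcal/mol, by 0.3 kcal/mol. Over 399 counted pairs, made of 336 reactions of this class, a barrier's move has a median size of 1.3 kcal/mol, a gap's move one of 0.3 kcal/mol, and eight of ten gaps move by no more than 1.0 kcal/mol; 266 of the pairs have a gap that is called at B3LYP-D3(BJ)/def2-SVP: at B3LYP-D3(BJ)/def2-TZVP the order is kept in 243 of these, turned round in none and too close to call in 23; this pair is one of those counted. For a further pair of this class, the gap at B3LYP-D3(BJ)/def2-TZVP is usually found within 1.0 kcal/mol of the gap at B3LYP-D3(BJ)/def2-SVP; the barriers themselves move at least twice as far: 1.3 kcal/mol in the median against 0.3 kcal/mol; these numbers leave aside how near either level comes to the truth. Worked on this pair: a move of 0.3 kcal/mol, within the allowance of 1.0 kcal/mol; the pair's order holds: the (trimethylsilyl)methyl member has the lower barrier at B3LYP-D3(BJ)/def2-SVP and at B3LYP-D3(BJ)/def2-TZVP.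

How often such an estimate holds was counted on some computed cases of the class; for further cases it may hold less often.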